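Notes to self. Reactant end of the path, every bond as drawn: `C[Se@:6](=[O:9])[C@:3]1(c2cccnc2)CC[CH2:5]1`. Se6 carries a methyl group and a double bond to O9, and its remaining bond goes to C3. C3 is a member of a four-membered carbon ring and also bears a pyridine ring. Its ring neighbour C5 is a methylene carbon, and one of the two hydrogens there is H5. The other two ring carbons carry no label and keep their bonds as drawn.

The whole step as drawn: `C[Se@:6](=[O:9])[C@:3]1(c2cccnc2)CC[CH2:5]1>>C[Se:6][OH:9].c1cncc([C:3]2=[CH:5]CC2)c1`.

As drawn, from left to right, this step is a selenoxide syn elimination.

Reading the two sides against each other, one bond forms, H5-O9, and two break, H5-C5 and C3-Se6. H5 moves from C5 to O9. Across the drawn structures C5-C3 rises to a double bond inside the four-membered ring, and Se6-O9 drops to a single bond. The methyl group stays on Se6 and the pyridine ring stays on C3. On the right stand two molecules: `C[Se:6][OH:9]`, with the former H5 on O9, and `[CH:5]1=[C:3](c2cccnc2)CC1`, the four-membered ring with its new double bond. Se6, O9, H5, C5 and C3 are the reacting atoms, and at the transition state they form a ring of five atoms.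

Two conventions for later me. For the energies, unless something else is named, an energy here is an electronic energy at B3LYP-D3(BJ)/def2-SVP in the gas phase and a barrier is counted from the minimum at the reactant end of the path. For the bonds, bond orders are Wiberg bond orders in the IAO basis.

On H5-O9, H5-C5 and C3-Se6, the calculation finds that once 27% of the stretch of the path in which the bonds change lies behind, the electronic energy at B3LYP-D3(BJ)/def2-SVP in the gas phase has come to 8.0 kcal/mol above the minimum at the reactant end of the path; H5-O9 measures 1.92 Å (bond order 0.07), H5-C5 measures 1.11 Å (0.87), C3-Se6 measures 2.38 Å (0.60).

Where does the transition state lie? The transition state is reached at 62% of the stretch of the path in which the bonds change.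

How high is that saddle point? The path has a barrier that comes to 17.0 kcal/mol in electronic energy above the minimum at the reactant end of the path at B3LYP-D3(BJ)/def2-SVP in the gas phase. Beside it stands a barrier that comes to 27.0 kcal/mol in electronic energy above the minimum at the reactant end of the path at ωB97M-V/def2-TZVP//B3LYP-D3(BJ)/def2-SVP in the gas phase.

Do H5-C5 and H5-O9 change together or one after the other? Along the path H5-C5 and H5-O9 change together.

And how do those two compare at the saddle point? At the transition state, H5-C5 and H5-O9 are about equally far along.

How far have all three drawn bonds come there? At the transition state the three forming and breaking bonds stand, on average, at 48% of their change in bond order; under 40% counts as early and over 60% as late, so it is central; the per cent of the stretch measures something else, the place on the way.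

At which place on the path does each of them reach the midpoint of its change? H5-O9 reaches half of its change at 63% of the stretch of the path in which the bonds change, H5-C5 reaches half of its change at 63% of that stretch, and C3-Se6 reaches half of its change at 58% of that stretch.

Along the path the bonds change in one stage.

Turning again to H5-O9, H5-C5 and C3-Se6, I note that once 74% of the stretch of the path in which the bonds change lies behind, the electronic energy at B3LYP-D3(BJ)/def2-SVP in the gas phase has come to 9.1 kcal/mol above the minimum at the reactant end of the path; H5-O9 measures 1.01 Å (bond order 0.72), H5-C5 measures 1.66 Å (0.15), C3-Se6 measures 2.68 Å (0.15).

The point at 74% of that stretch is not the path's end: its energy stands 14.2 kcal/mol above the minimum at the product end of the path.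

The calculation gives a reaction energy of -5.1 kcal/mol in electronic energy between the minima at the two ends of the path at B3LYP-D3(BJ)/def2-SVP in the gas phase.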